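`[BH3-:4][NH3+:5].COC[C:8](C)=[O:1]>>[BH2:4][NH2:5].COC[C@@H:8](C)[OH:1]`

`[BH3-:4][NH3+:5].C[C:8](C(F)(F)F)=[O:1]>>[BH2:4][NH2:5].C[C@@H:8](C(F)(F)F)[OH:1]`

One class holds both reactions shown: taken from left to right as drawn, either one is a transfer of two hydrogens from an amine borane to a carbonyl group.

The methoxymethyl member and the trifluoromethyl member start from the same amine borane, with H4 on B4 and H5 on N5, and both end with the same small molecule, which has B4 bonded to N5 and carries neither H4 nor H5. The other molecule on the left-hand side is a ketone with C8 double-bonded to O1; on the right-hand side it is an alcohol, with the former H4 on C8 and the former H5 on O1. Two bonds form, H5-O1 and H4-C8, and two break, H5-N5 and B4-H4. C8-O1 drops to a single bond. The one group changed is on C8: methoxymethyl in the methoxymethyl member, trifluoromethyl in the trifluoromethyl member. On both sides of each reaction, that group sits directly on C8, an atom whose bonds change.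

Reaction energies are ranked with their signs, the more negative being the lower, and not ranked at 1.0 kcal/mol or less apart; neither kind of energy has structures of its own: structures and harmonic frequencies are those of B3LYP-D3(BJ)/def2-SVP; only the kind of energy changes; level and medium stay B3LYP-D3(BJ)/def2-SVP and the gas phase; for both members the reaction energy is taken between the separate, relaxed molecules of the two sides, right-hand side less left-hand side; in the free energies the temperature is 298.15 K and each molecule is an ideal gas at 1 atm. Taken in electronic energy, the reaction energy is -21.6 kcal/mol in the methoxymethyl member's case and -27.1 kcal/mol in the trifluoromethyl member's; the difference comes to 5.5 kcal/mol, and the lower value belongs to the trifluoromethyl member. The methoxymethyl member's reaction energy in free energy amounts to -18.5 kcal/mol, the trifluoromethyl member's to -24.2 kcal/mol: a difference of 5.7 kcal/mol, and the trifluoromethyl member lies lower. The trifluoromethyl member's reaction energy less the methoxymethyl member's equals the energy of an exchange on paper, in which the trifluoromethyl member's reaction runs forwards and the methoxymethyl member's backwards. The step from electronic energy to free energy changes the reaction energy of the methoxymethyl member by +3.1 kcal/mol and that of the trifluoromethyl member by +2.9 kcal/mol; the difference between the two changes by 0.2 kcal/mol, from -5.5 kcal/mol to -5.7 kcal/mol. For this class the count runs over 271 pairs, which draw on 249 reactions: signs aside, the median is 2.0 kcal/mol for a reaction energy's shift and 0.4 kcal/mol for a difference's change, and 0.8 kcal/mol bounds the change in eight pairs out of ten; ranking is possible in electronic energy for 198 pairs: in free energy the ranking comes out the same in 184, opposite in none, too close to call in 14; this pair was itself counted. In the case of one more pair from this class, the difference in electronic energy is kept as the estimate in free energy, with 0.8 kcal/mol either way covering eight cases out of ten; the ranking is kept in 184 of 198 ranked pairs; the 0.4 kcal/mol of a difference compares with 2.0 kcal/mol for a reaction energy on its own: at least double; agreement between the two settings is counted; the accuracy of the harmonic treatment is a separate matter. The rule, applied to this pair, misses by 0.2 kcal/mol, within the 0.8 kcal/mol allowed; the ranking is the same both times: the trifluoromethyl member lies lower in electronic energy and in free energy.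

How often such an estimate holds was counted on some computed cases of the class; for further cases it may hold less often.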